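Which groups sit on the reacting atoms? You can read them off the reaction as drawn, `COC(=O)[CH:2]=[N+:5]=[N-:8].C[C:3](C)=[CH2:9]>>COC(=O)[C@H:2]1[N:5]=[N:8][C:3](C)(C)[CH2:9]1`: C2 carries one hydrogen and a methyl ester group, C3 carries two methyl groups, and C9 is a methylene end with two hydrogens. As drawn, from left to right, this step is a 1,3-dipolar cycloaddition of a diazo compound to an alkene.

What are the molecules? On the left you have methyl diazoacetate, where C2, N5 and N8 form a chain with a formal plus charge on N5 and a formal minus charge on N8. Beside it stands isobutene, with its double bond between C9 and C3. On the right you have one molecule, a ring of five atoms with no formal charges, in which N5 and N8 are joined by a double bond. What is new on the product side? C2-C9 is a new bond, and N8-C3 is a new bond, which ties the end nitrogen to the carbon with the methyl groups. Which bonds are gone? No pair of atoms comes apart: C2-N5 drops to a single bond, and C9-C3 drops to a single bond. In the product, C2 is drawn with one definite configuration.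

The two levels differ in how the energy is computed, not in the structures: the geometries are those of B3LYP-D3(BJ)/def2-SVP; the energies are electronic, in the gas phase; by reaction energy is meant the difference between the separate, relaxed molecules of the two sides. The reaction energy of this step is -28.5 kcal/mol at B3LYP-D3(BJ)/def2-SVP, -23.4 kcal/mol at B3LYP-D3(BJ)/def2-TZVP: the reaction energy shifts by +5.1 kcal/mol. Over 719 counted steps of this class, the shift has its median at +4.7 kcal/mol; +3.8 kcal/mol to +6.3 kcal/mol holds eight of ten; among those counted, this step lies inside that span. On a further step of the class, its reaction energy at B3LYP-D3(BJ)/def2-SVP plus 4.7 kcal/mol stands for the one at B3LYP-D3(BJ)/def2-TZVP, usually to within 1.6 kcal/mol, as far as that span reaches from the median; the margin is on the shift between the two levels alone, not on how accurate either level is. Worked on this step, -28.5 kcal/mol plus 4.7 kcal/mol makes -23.8 kcal/mol; the calculation at B3LYP-D3(BJ)/def2-TZVP has -23.4 kcal/mol, a gap of 0.4 kcal/mol, inside the margin.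

How often such an estimate holds was counted on some computed cases of the class; for further cases it may hold less often.

With the geometries unchanged, a better level, ωB97M-V/def2-TZVP, gives this step a reaction energy of -34.3 kcal/mol.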